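Let us start with what stands on the board. The diene `C/[CH:7]=[CH:6]/[CH:8]=[CH:9]/C#N` is a chain of four reacting carbons, C7, C6, C8 and C9. C7 carries a methyl group and C9 carries a cyano group. The partner is the aldehyde `FC(F)(F)[CH:4]=[O:1]`, whose carbonyl carbon C4 bears a trifluoromethyl group and is doubly bonded to O1. The aldehyde has two unlike ends and the diene has two unlike ends, so there are two ways to pair them.

In paths 3 and 4 the new bonds are C9-C4 and C7-O1. In paths 1 and 2 the new bonds are C7-C4 and C9-O1. In every case the inner bond of the diene becomes the double bond of a six-membered ring, the diene's double bonds C7-C6 and C8-C9 become single bonds, and the carbonyl double bond ends as a single bond. Within each pairing there are two approaches: paths 1 and 3 go by the name endo, paths 2 and 4 by exo. Path 4 gives `C[C@H]1C=C[C@@H](C#N)[C@H](C(F)(F)F)O1`, path 2 gives `C[C@H]1C=C[C@@H](C#N)O[C@@H]1C(F)(F)F`, path 1 gives `C[C@H]1C=C[C@@H](C#N)O[C@H]1C(F)(F)F`, and path 3 gives `C[C@@H]1C=C[C@H](C#N)[C@H](C(F)(F)F)O1`.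

What would one say from the drawings alone? The forecaster reasoned that the trifluoromethyl group makes C4 the electrophilic site of the aldehyde. It reasoned that the cyano group pulls density from C9 and that the methyl group feeds C7, and so mistook C7, which the cyano group in fact makes the electrophilic end of the diene, for the natural partner of C4. The pairing of paths 1 and 2 was therefore expected to come below that of paths 3 and 4. On the second question the forecaster argued that the size of the trifluoromethyl group should put exo below endo within each pairing, with the gap between the pairings expected to be the wider one.

Before any energy goes on the board we fix our convention: the level is ωB97M-V/def2-TZVP//B3LYP-D3(BJ)/def2-SVP in the gas phase and the energies are given in electronic energy, unless something else is named; a barrier is counted from the separated molecules. On the order of the four, the blind forecast that the barriers would rise in the order path 2, path 1, path 4 and path 3 does not hold: in rising order of the barrier in electronic energy above the separated molecules at ωB97M-V/def2-TZVP//B3LYP-D3(BJ)/def2-SVP in the gas phase: path 3, 17.6 kcal/mol, and path 4, 17.7 kcal/mol, about the same; path 1, 22.3 kcal/mol; path 2, 24.6 kcal/mol.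

We look at the two paths that share the C9-C4 pairing, where the barrier in electronic energy above the separated molecules at ωB97M-V/def2-TZVP//B3LYP-D3(BJ)/def2-SVP in the gas phase of path 4 and that of path 3 lie 0.1 kcal/mol apart, which counts as about the same. In the calculation path 3 and path 4 lie too close to name a winner. Against the other pairing, the barrier in electronic energy above the separated molecules at ωB97M-V/def2-TZVP//B3LYP-D3(BJ)/def2-SVP in the gas phase of path 1 lies 4.7 kcal/mol above that of path 3. Next to that, the barrier in electronic energy above the separated molecules at ωB97M-V/def2-TZVP//B3LYP-D3(BJ)/def2-SVP in the gas phase of path 3 lies 7.0 kcal/mol below that of path 2.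

Now we ask how far the new bonds have come at each saddle point, and for that we need one more convention: bond orders are Wiberg bond orders in the IAO basis, at B3LYP-D3(BJ)/def2-SVP. For path 4, C9-C4 stands at 43% of its change in bond order at the transition state of path 4, and C7-O1 stands at 36% of its change in bond order. The same saddle point shows a synchronicity of 0.92 at the transition state of path 4, and the transition state of path 4 is early. For path 2, C7-C4 stands at 48% of its change in bond order at the transition state of path 2, and C9-O1 stands at 37% of its change in bond order. By the same count the transition state of path 2 is central. Turning to path 1, C7-C4 stands at 51% of its change in bond order at the transition state of path 1, and C9-O1 stands at 33% of its change in bond order. Here we find a synchronicity of 0.78 at the transition state of path 1. For path 3, C9-C4 stands at 47% of its change in bond order at the transition state of path 3, and C7-O1 stands at 35% of its change in bond order.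

That leaves the product side, where the four rings differ in the place of O1 and in the relative arrangement of the three substituents. The computed values come out like this, in rising order of the reaction energy in electronic energy between the separate, relaxed molecules of the two sides at ωB97M-V/def2-TZVP//B3LYP-D3(BJ)/def2-SVP in the gas phase: path 4, -29.6 kcal/mol, and path 3, -29.5 kcal/mol, about the same; path 2, -27.5 kcal/mol; path 1, -25.8 kcal/mol. Does the reaction energy go along with the barrier here?

Among the four paths, in four of the five pairs that differ in both, the lower barrier in electronic energy above the separated molecules at ωB97M-V/def2-TZVP//B3LYP-D3(BJ)/def2-SVP in the gas phase goes with the lower reaction energy between the separate, relaxed molecules of the two sides, in the other one with the higher.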